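A: Shown `n1(Cc2c(cccc2)C(F)(F)F)cc(nn1)CO[c:4]1cc2O[C@H](c3ccc(OC)c(c3)O)CC(c2[c:3](O)[cH:1]1)=O.[CH3:7]>>c1cc(c(C(F)(F)F)cc1)Cn1cc(CO[C:4]2[C@@H:1]([C:3](=C3C(=C2)O[C@H](c2cc(c(cc2)OC)O)CC3=O)O)[CH3:7])nn1`, the forecaster thought that the addition should cost the ring its aromatic character. It reasoned that the new carbon-carbon sigma bond should more than repay that cost. It expected a step that would be only moderately exothermic.

B: What kind of step is this, strictly as drawn?

A: As drawn, the step is an attack of a small carbon radical at a carbon of a six-membered aromatic ring.

B: Where does the methyl radical land?

A: On C1, the ring carbon bearing a hydrogen, between C3 with its hydroxyl group and C4 with its ether oxygen. C1-C7 forms, and the product is drawn with its unpaired electron on C4.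

B: Could those oxygen groups change the height of the barrier?

A: The forecaster weighed effects pulling in opposite directions. It reasoned that their lone pairs could stabilise spin at the ortho and para positions. It mistakenly expected further delocalisation into the conjugated ketone, which sits meta to C1 and so cannot take up the spin by resonance. The forecaster argued that the weakly nucleophilic methyl radical should get little polar assistance at so electron-rich a carbon. It concluded that these influences should largely cancel, and that the electronic barrier should lie close to that of simple arenes.

B: And when two species combine into one at standard pressure?

A: The forecaster reasoned that the pair should lose much translational and rotational entropy, and that this should add a large term to the electronic barrier. It expected a small zero-point contribution as well.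

B: What should the transition state look like?

A: The forecaster inferred that a moderately exothermic step should have an early transition state. It expected the forming C1-C7 bond to be long.

B: Then let us have the calculation.

A: Here is its setting: gas-phase free energy (Grimme's treatment of low modes, at 298 K and 1 atm) is meant, measured from the isolated molecules. The origin of the energies and coordinates is OrbMol v2, which is a neural network potential.

B: How do the two sides of the step compare?

A: The step comes out with a -3.1 kcal/mol reaction energy between the separate, relaxed molecules of both sides.

B: How high is the climb?

A: The computation shows a barrier of 18.2 kcal/mol. The blind forecast of 17.5 kcal/mol for the barrier turned out 0.7 kcal/mol too low. The path started from one initial conformer.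

B: Now the geometry. What happens to the ring bonds at C1?

A: The ring shows C1-C4 measuring 1.39 Å at the reactant end and a C3-C1 distance of 1.38 Å in the path's first minimum. Next come a C1-C4 distance of 1.41 Å at the transition state and a C3-C1 distance of 1.41 Å at the saddle point. Then come a C1-C4 distance of 1.50 Å at the end of the path and a C3-C1 distance of 1.50 Å at the end of the path.

B: And the new bond itself?

A: The product has C1-C7 at 1.54 Å at the end of the path. The saddle point has C1-C7 measuring 2.17 Å at the transition state. The guess of 2.29 Å for C1-C7 lay 0.12 Å too long. The potential was trained to match ωB97M-V/def2-TZVPD. To agree with DFT on steps of this kind, the energy of the separated reactants was raised by four tenths of a kcal/mol.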